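`[CH2:2]=[N+:6]=[N-:9].CC/[CH:4]=[CH:7]/[N+](=O)[O-]`

Let us start with the bonds. C2-C7 forms, and N9-C4 forms. Those are the two new links that the drawing asks for. We have the three-atom partner `[CH2:2]=[N+:6]=[N-:9]`, with C2 at one end, N6 in the middle carrying the formal positive charge, and N9 at the other end carrying the formal negative charge. We have the nitroalkene `CC/[CH:4]=[CH:7]/[N+](=O)[O-]`, in which C7 bears the nitro group and C4 bears the ethyl group. The product is `CC[C@H:4]1[N:9]=[N:6][CH2:2][C@@H:7]1[N+](=O)[O-]`. In it C2 is joined to C7 and N9 is joined to C4, so a five-membered ring closes, made of C2, N6, N9, C4 and C7.

What else does the drawing change? C2-N6 drops to a single bond. C7-C4 drops to a single bond as well. The double bond of the ring now sits between the two nitrogens.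

So we write three questions on the board. Where on the path does the transition state lie? How do the two new bonds stand relative to each other there? How high is the climb?

We need two conventions for all that comes next. On the bonding side, by bond order is meant the Wiberg bond order in the IAO basis, by charge the IAO charge. On the energy side, barriers are counted from the complex of the two partners; unless something else is named they are given in electronic energy, in the gas phase, at B3LYP-D3(BJ)/def2-SVP.

Now we walk from the reactant end. The reacting atoms form a ring of five atoms at the saddle point, and we ask where along the walk we meet it. In the calculation, the transition state lies at 43% of the stretch of the path in which the bonds change. By the same measure, judged by how far the bond changes have come, the transition state is early.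

Next we look at the two ends of that ring, the carbon end and the nitrogen end. As for their progress, N9-C4 and C2-C7 are about equally far along at the transition state.

Now the height. For the climb the calculation gives a barrier in electronic energy above the complex of the two partners at B3LYP-D3(BJ)/def2-SVP in the gas phase that comes to 15.6 kcal/mol. Beside it, on the same geometries, stands a barrier in electronic energy above the complex of the two partners at ωB97M-V/def2-TZVP//B3LYP-D3(BJ)/def2-SVP in the gas phase that comes to 17.2 kcal/mol.

We step on past the top and look again at the two gaps between the partners, the one at C2 and the one at N9. 50% into the stretch of the path in which the bonds change, the electronic energy at B3LYP-D3(BJ)/def2-SVP in the gas phase stands at 15.0 kcal/mol above the complex of the two partners; C2-C7 is 2.17 Å long (bond order 0.43), N9-C4 is 2.11 Å long (0.43).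

Does anything interrupt the walk from here to the ring? On that question, the path runs in one stage.

What remains is the product end. There we look at the same two contacts in the closed ring and at the energy beside them. 98% into the stretch of the path in which the bonds change, the electronic energy at B3LYP-D3(BJ)/def2-SVP in the gas phase stands at 20.4 kcal/mol below the complex of the two partners; C2-C7 is 1.59 Å long (bond order 0.94), N9-C4 is 1.63 Å long (0.90).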